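Student: What happens, bond by bond, in `[CH:7]#[N+:5][CH2-:4].CC[C:1](C(F)F)=[O:3]>>CC[C@:1]1(C(F)F)[CH:7]=[N:5][CH2:4][O:3]1`, and how high is the barrier?

Tutor: Begin with the bonds. Two bonds form: C7-C1 and C4-O3. No bond breaks outright. C1-O3 drops to a single bond, and N5-C7 drops from a triple to a double bond. As drawn, from left to right, this step is a 1,3-dipolar cycloaddition of a nitrile ylide to a carbonyl group. Partner A is `[CH:7]#[N+:5][CH2-:4]`, which bears C4, N5 and C7, and partner B is `CC[C:1](=[O:3])C(F)F`, which bears C1 and O3.

Now look at what sits on the reacting atoms. C1 is the carbonyl carbon and bears an ethyl group and a difluoromethyl group. C7 carries one hydrogen, C4 carries two, and both are bonded to N5. The product, `CC[C@]1(C(F)F)C=NCO1`, is a ring of five atoms.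

That leaves some open questions. Does the path pass through an intermediate, or does it run straight from the partners to the ring? If it runs straight, do C7-C1 and C4-O3 advance in step, or does one of them come further by the saddle point?

Take the geometry next. The path runs in one stage, and the saddle point on it has C7-C1 at 2.10 Å and C4-O3 at 2.45 Å at the transition state. The finished ring has C7-C1 at 1.52 Å at the product end of the path and C4-O3 at 1.43 Å.

How far has each new bond come? The bond orders are of Wiberg's kind, in the IAO basis and the charges are IAO charges, at B3LYP-D3(BJ)/def2-SVP. The optimised structure has a bond order of 0.36 for C7-C1 at the transition state and a bond order of 0.16 for C4-O3. Put as progress, C7-C1 has made 34% of its change in bond order, and C4-O3 has made 16% of its change in bond order. Along the path C4-O3 lags behind C7-C1. On average the two forming bonds stand at 25% of their change in bond order at the transition state, and the transition state is early.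

Which partner gives electrons? Start with the frontier orbitals: the gap from the HOMO of partner A to the LUMO of partner B at B3LYP-D3(BJ)/def2-SVP, 4.4 eV, is smaller than the gap from the HOMO of partner B to the LUMO of partner A at B3LYP-D3(BJ)/def2-SVP, 7.0 eV. In the calculation, partner A has given up 0.29 e of charge at the transition state, and partner B has taken up 0.29 e of charge at the transition state.

Then come the energies. The level is ωB97M-V/def2-TZVP//B3LYP-D3(BJ)/def2-SVP in the gas phase and the energies are given in electronic energy, unless something else is named; a barrier is counted from the separated molecules. What does it cost to bend each partner into shape? Here, the electronic distortion energy of partner A at B3LYP-D3(BJ)/def2-SVP in the gas phase, 9.7 kcal/mol, and that of partner B, 9.7 kcal/mol, are about the same. Against that cost stands an electronic interaction energy of -22.3 kcal/mol between the two distorted partners at the transition state at B3LYP-D3(BJ)/def2-SVP in the gas phase.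

How high is the barrier, then? The calculation arrives at a barrier in electronic energy above the separated molecules at ωB97M-V/def2-TZVP//B3LYP-D3(BJ)/def2-SVP in the gas phase that comes to -1.3 kcal/mol. Beside it stands a barrier in electronic energy above the complex of the two partners at ωB97M-V/def2-TZVP//B3LYP-D3(BJ)/def2-SVP in the gas phase that comes to 4.1 kcal/mol. The separated molecules first bind to a complex that lies 5.4 kcal/mol below them; the saddle point lies above that complex and below the separated molecules: hence the minus sign.

And where does the step end? It ends at a -62.0 kcal/mol reaction energy in electronic energy between the separate, relaxed molecules of the two sides at ωB97M-V/def2-TZVP//B3LYP-D3(BJ)/def2-SVP in the gas phase.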